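`COC[C:5](COC)=[S+:8][O-:6].C[C:9]#[C:3]Br`

Two methoxymethyl groups sit on C5 of `COC[C:5](COC)=[S+:8][O-:6]`, and the two ends of the triple bond in `C[C:9]#[C:3]Br` carry a methyl group on C9 and a bromine atom on C3; the product side is `COC[C:5]1(COC)[S:8][O:6][C:3](Br)=[C:9]1C`. As drawn, from left to right, this step is a 1,3-dipolar cycloaddition of a sulfine (a thiocarbonyl oxide) to an alkyne. In the sulfine, C5 is double-bonded to S8, S8 carries a formal positive charge, and O6 carries a formal negative charge. The sulfine contributes the three atoms C5, S8 and O6 to the new ring, and the alkyne contributes the two atoms C9 and C3. The product is a single molecule containing a ring of five atoms. Two bonds are new on the product side: C5-C9 forms between the sulfine carbon and the methyl-bearing alkyne carbon, and O6-C3 forms between the oxygen and the bromine-bearing alkyne carbon. No bond is lost outright. C5-S8 drops to a single bond, and the triple bond C9-C3 drops to a double bond, which lies in the ring. The formal charges on S8 and O6 are gone in the product. On the product side C5 has four single bonds, and an oxygen and a bromine share C3. For both reaction energies the reactant side's energy is taken off the product side's: a difference between the separate, relaxed molecules of the two sides; the class is one in which two molecules become one; the level is B3LYP-D3(BJ)/def2-SVP in the gas phase, for geometries and harmonic frequencies too; 298.15 K, every species an ideal gas at 1 atm. A correction of +17.8 kcal/mol leads from this step's reaction energy of -67.5 kcal/mol in electronic energy to -49.7 kcal/mol in free energy. By itself the entropy term is +15.0 kcal/mol: of two molecules' translation and rotation only one molecule's is left in the product; beside the entropy term stands +2.8 kcal/mol of zero-point energy and thermal enthalpy. Leaving the class aside and counting all 22,021 computed steps in which two molecules become one, none larger than 28 non-hydrogen atoms, the corrections centre on a median of +18.1 kcal/mol, with four in five between +16.1 kcal/mol and +19.7 kcal/mol; so a step of no known class is estimated by its electronic reaction energy plus 18.1 kcal/mol, with 2.0 kcal/mol as the margin. That count is mostly of cycloadditions, though, and a whole class of any kind can lie outside its margin, often at about 15 kcal/mol. In this class by itself 679 steps are counted: a median correction of +17.8 kcal/mol, with four in five from +16.3 kcal/mol to +19.2 kcal/mol; this step lies inside that range. The class's rule gives a further step's reaction energy in free energy as its electronic reaction energy plus 17.8 kcal/mol, give or take 1.5 kcal/mol, as far as that range reaches from the median; neither margin says how accurate a reaction energy is at this level: each measures the spread of the correction. On this step the coarser rule gives -49.4 kcal/mol against -49.7 kcal/mol computed: 0.3 kcal/mol apart, inside the coarser rule's margin of 2.0 kcal/mol. The class's rule on this step: -67.5 kcal/mol plus 17.8 kcal/mol gives -49.7 kcal/mol, which is the computed value to the tenth; of the two the class's rule lands nearer. A basis as small as def2-SVP describes oxidised sulfur poorly. On the same geometries the more reliable ωB97M-V/def2-TZVP gives this step an electronic reaction energy of -57.0 kcal/mol.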